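Which bonds have to be made and broken in the step `COC(=O)O[C@@H]1C[C@@H:5]2[CH:7]=[CH:2][C@H:3]1[N:1]=[N:8]2>>COC(=O)O[C@@H]1C[CH:5]=[CH:7][CH:2]=[CH:3]1.[N:8]#[N:1]`, and which molecules stand on its two sides?

The step drawn here, read from left to right, is a retro-Diels-Alder loss of dinitrogen from the bicyclic adduct of an azine and an alkene.

C5-N8 and N1-C3 are the two bonds that break, and no new bond joins atoms that stand apart in the reactant. The remaining changes lie in bonds already present. C5-C7 rises to a double bond, C3-C2 rises to a double bond, C2-C7 drops to a single bond, and N8-N1 rises to a triple bond. The reactant is a bicycle with C3 and C5 as its bridgeheads, joined by three bridges of two atoms each: N1 and N8, double-bonded to each other; C2 and C7, double-bonded to each other; and a saturated pair of carbons. In that third bridge a methylene group is bonded to C5, and the neighbour of C3 carries one hydrogen and the methyl carbonate group, attached through oxygen. C3, C5, C2 and C7 each bear one hydrogen. The product side holds two molecules: dinitrogen, made of N1 and N8, and a cyclohexadiene whose diene unit runs from C3 to C5.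

A reaction energy is the difference between the separate, relaxed molecules of the two sides; only the level of the energy changes: the geometries are those of B3LYP-D3(BJ)/def2-SVP; the energies are electronic, in the gas phase.

The reaction energy of this step is -35.7 kcal/mol at B3LYP-D3(BJ)/def2-SVP, -41.9 kcal/mol at B3LYP-D3(BJ)/def2-TZVP; that is a shift of -6.2 kcal/mol.

Over 538 counted steps of this class, shifts run from -6.4 kcal/mol to -5.3 kcal/mol in eight cases of ten, with a median of -5.9 kcal/mol; this step is among those counted and lies inside that span.

With a further step of this class in hand, the estimate of the reaction energy at B3LYP-D3(BJ)/def2-TZVP is the value at B3LYP-D3(BJ)/def2-SVP less 5.9 kcal/mol, with a margin of 0.6 kcal/mol, as far as that span reaches from the median; the margin tells how well the one level can stand in for the other in this class, not how accurate either is.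

Applied to this step, the rule turns -35.7 kcal/mol into -41.6 kcal/mol (less 5.9 kcal/mol); at B3LYP-D3(BJ)/def2-TZVP the calculation gives -41.9 kcal/mol, a gap of 0.3 kcal/mol, inside the margin.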